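The bonds of this step change in a ring of five reacting atoms, and the acetoxymethyl member sets them out: `CC(=O)OC[CH:6](COC(C)=O)[S:9][S@@:4](C)=[O:7]>>CC(=O)OC[C:6](COC(C)=O)=[S:9].C[S:4][OH:7]`. The ring runs from C6 through S9, S4 and O7 to H6 and back to C6. As drawn, H6 passes from C6 to O7, S9-S4 breaks, C6-S9 rises to a double bond and S4-O7 drops to a single bond. The 4-pyridyl member starts from `C[S@:4](=[O:7])[S:9][CH:6](c1ccncc1)c1ccncc1`, and its reacting atoms carry the same labels. The one change is the group on C6: two acetoxymethyl groups in one member, two 4-pyridyl groups in the other. These groups sit directly on a reacting atom, C6, and H6-C6 breaks in the step. What does this exchange do to the barrier? Does it alter how far H6 has moved between C6 and O7 at the transition state, and does it touch the charge on S4 or the energy at which the step ends?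

The level here is ωB97M-V/def2-TZVP//B3LYP-D3(BJ)/def2-SVP in the gas phase and the kind of energy electronic energy, save where another is named; a barrier is measured from the reactant at its lowest located minimum. For the barrier of this step, from the acetoxymethyl member to the 4-pyridyl member the barrier in electronic energy above the reactant at its lowest located minimum at ωB97M-V/def2-TZVP//B3LYP-D3(BJ)/def2-SVP in the gas phase goes down by 1.8 kcal/mol, from 25.0 kcal/mol to 23.2 kcal/mol.

The transition states can now be taken one bond at a time. By bond order is meant the Wiberg bond order in the IAO basis, by charge the IAO charge, at B3LYP-D3(BJ)/def2-SVP. The group stands on C6. The bond to ask about next is H6-C6, with H6-O7 at the other end of the moving hydrogen. Along this transfer, H6-O7 and H6-C6 are about equally far along at the transition state of the acetoxymethyl member, and H6-C6 and H6-O7 are about equally far along at the transition state of the 4-pyridyl member. On the path as a whole, the transition state is central in both members. Set side by side, the two members are about the same in the share of its change in bond order that H6-C6 has made, the share of its change in bond order that S9-S4 has made, the charge on H6, the charge on C6, the charge on S9 and the charge on O7, all at the transition state. For the forming bond to oxygen, the share of its change in bond order that H6-O7 has made at the transition state of the 4-pyridyl member, 51%, is smaller than that at the transition state of the acetoxymethyl member, 57%. S4 is the sulfur that parts from S9 and keeps O7. On this atom, the charge on S4 at the transition state of the acetoxymethyl member, 0.71 e, is more negative than that at the transition state of the 4-pyridyl member, 0.74 e.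

Where the step ends is a matter of the separate products. Here the reaction energy in electronic energy between the separate, relaxed molecules of the two sides at ωB97M-V/def2-TZVP//B3LYP-D3(BJ)/def2-SVP in the gas phase for the acetoxymethyl member, 19.6 kcal/mol, is higher than that for the 4-pyridyl member, 17.6 kcal/mol. A last look at the barrier: the barrier in electronic energy above the reactant at its lowest located minimum at B3LYP-D3(BJ)/def2-SVP in the gas phase for the 4-pyridyl member, 12.7 kcal/mol, is lower than that for the acetoxymethyl member, 15.0 kcal/mol.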